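What barrier does this step have in two kinds of calculation, and what should I allow for on a next step of its class?

Start with what the drawing puts at the reacting atoms: `C[C:8](=[O:1])[O:6][CH2:5][CH2:2]c1ccc(C#N)cc1>>C[C:8]([OH:1])=[O:6].N#Cc1ccc([CH:2]=[CH2:5])cc1`.

The step drawn here, read from left to right, is an ester pyrolysis (syn elimination of an acid from a carboxylic or carbonic ester).

The reactant is an acetate. C8 carries a methyl group, a double bond to O1 and a single bond to O6. From O6 a chain of two carbons runs to a benzene ring. C5 is the methylene end on O6, with two hydrogens and no substituent. C2 is the second methylene: it bears the benzene ring directly, along with H2 and one further hydrogen. The ring carries a cyano group para to C2.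

Now the bonds. H2 is the hydrogen that moves: the H2-C2 bond breaks and the H2-O1 bond forms, so this hydrogen passes from carbon to the carbonyl oxygen of the same molecule. The C5-O6 bond breaks as well, and that parts the molecule in two. C2-C5 rises to a double bond. O6-C8 rises to a double bond, and C8-O1 drops to a single bond. The two oxygens on C8 thereby trade roles: O6, which held the chain, is the carbonyl oxygen of the acetic acid formed, and O1 is its hydroxyl oxygen, bearing the former H2. The other product is para-cyanostyrene, whose new vinyl group consists of C2 and C5: C2 bears the ring and one hydrogen, C5 two hydrogens. At the saddle point of this step, the reacting atoms H2, O1, C8, O6, C5 and C2 form a ring of six atoms.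

Gas phase, electronic energies, barriers from the reactant at its lowest located minimum; the geometries come from B3LYP-D3(BJ)/def2-SVP.

The barrier of this step: 42.6 kcal/mol at B3LYP/def2-SVP; 43.8 kcal/mol at B3LYP-D3(BJ)/def2-SVP; the move, +1.2 kcal/mol.

In its class, 151 steps computed alike, the same change comes to -0.2 kcal/mol in the median and to between -1.1 kcal/mol and +0.7 kcal/mol in eight of ten: this step lies over the upper end of that span.

The class's median move, -0.2 kcal/mol, is small: what counts on a next step of this class computed alike is the allowance: the barrier at B3LYP/def2-SVP with the median added came within 0.9 kcal/mol of the barrier at B3LYP-D3(BJ)/def2-SVP in eight of ten or more of these steps.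

On this step itself 42.6 kcal/mol with the median added gives 42.4 kcal/mol, 1.4 kcal/mol from the 43.8 kcal/mol at B3LYP-D3(BJ)/def2-SVP: outside that allowance; taken as it is, the barrier at B3LYP/def2-SVP misses that at B3LYP-D3(BJ)/def2-SVP by 1.2 kcal/mol; this step is itself among the 151 steps counted.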